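Let us put the step on the board, as drawn: `[C:4]([CH3:2])([O:8][C:7](=[O:1])N(c1cc(C)nc2c(-c3c(cc(nc3)N(C)C)C)c(nn21)C)[C@@H](COC)CC)(C)C>>c1nc(N(C)C)cc(c1-c1c(C)nn2c1nc(C)cc2N([C:7]([OH:1])=[O:8])[C@@H](COC)CC)C.C[C:4](C)=[CH2:2]`.

At first sight the forecaster thought that the tertiary centre at C4 should strongly stabilise developing positive charge. It reasoned that the departing carbamate oxygen would handle negative charge well.

Read left to right, the step is a loss of isobutene from a tert-butyl carbamate.

We read the drawn structures slowly. In the reactant, C7 bears the nitrogen, the carbonyl oxygen O1 and the second oxygen O8. O8 is joined to C4, and C4 carries three methyl groups, one of them the carbon C2 with its hydrogen H2. Between the two sides, O1-H2 forms, O8-C4 breaks and C2-H2 breaks. C7-O1 turns into a single bond, C7-O8 rises to a double bond, and C4-C2 becomes double.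

Now back to the forecaster's reasoning. The forecaster pictured a polar, asynchronous transition state close to a tight ion pair of a tertiary butyl cation and a carbamate anion. It reasoned that O8-C4 should run well ahead of the proton transfer on the methyl group. The forecaster thought that the nitrogen lone pair would donate into the carbonyl and that the fused ring would compete for that pair. It judged that the aryl-like substituent would make the carbamate a somewhat better leaving group, so it expected a barrier slightly below that of a simple tertiary butyl ester. The forecaster argued that the gas phase would offer nothing to stabilise the charge separation, so it expected the barrier to remain high. It reasoned that an electronic energy would sit a little higher for want of a zero-point correction. The forecaster concluded that O8-C4 should be strongly stretched to suit a carbocation-like centre at C4. It expected C2-H2 to be only moderately lengthened.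

We leave the reasoning there and turn to the calculation.

A neural network potential named OrbMol v2 produced both geometries and energies. The potential approximates ωB97M-V with def2-TZVPD. A small network trained on similar steps at the potential's target DFT level corrected the electronic energies. Numbers mean gas-phase electronic energy, measured from the minimum at the start of the path.

Now the height of the step. The calculation arrives at an activation barrier of 42.0 kcal/mol. The blind guess of 39.0 kcal/mol for the barrier lies 3.0 kcal/mol under the calculated value. The barrier comes from a single starting conformer.

Next comes a reaction energy of 14.1 kcal/mol between the minima at either end, the products lying together as one complex.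

On to the geometry, and to the bond between O8 and the tertiary carbon. The reactant has O8-C4 measuring 1.47 Å at the path's start. The optimised saddle point has an O8-C4 length of 2.22 Å. The guess of 2.30 Å for O8-C4 is 0.08 Å longer than the calculated value.

The oxygen that receives the hydrogen comes next on the board. The transition state shows O1-H2 at 1.40 Å at the saddle, and the product has O1-H2 of length 0.98 Å at the path's product end.

We also want the bond orders. Bond orders are Wiberg's, taken from GFN2-xTB. At the transition state we write up O8-C4 with a bond order of 0.18 at the saddle, next to O1-H2 with a bond order of 0.29. Around the frame of heavy atoms stand C7-O1 with a bond order of 1.34, C7-O8 with a bond order of 1.46 and C4-C2 with a bond order of 1.37.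

That brings us to the hydrogen on C2. The saddle point carries C2-H2 with a bond order of 0.53. For the lengths of this bond, the reactant has C2-H2 measuring 1.09 Å at the start of the path. The saddle point has C2-H2 of length 1.26 Å. The guess of 1.27 Å for C2-H2 is 0.01 Å longer than the calculated value. The electronic energies contain no zero-point energy, and a hydrogen moves in this step.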